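Student: If I lay these two computed steps end to end, what changes in each, and how does the energy profile of the whole look?

Begin with the bonds of the opening step, read from the drawings alone. On the reactant side stand `C/[C:4](O)=[C:5](/C)[N:1]=[C:10]=[O:8]` and `[H][H]`. The one molecule is an alkene that bears a methyl group at each end, a hydroxyl group on C4 and an isocyanate group on C5; in that group N1 is double-bonded to C10, and C10 is double-bonded to O8. Its partner is dihydrogen, Ha joined to Hb. On what changes: in step 1 C10-Hb and N1-Ha form and Ha-Hb breaks. What that leaves behind is `C/C(O)=C(/C)NC=O`, with labels `C/[C:5]([NH:1][CH:10]=[O:8])=[C:4](/C)O`. Read it against the reactant side. N1 now bears a hydrogen, C10 bears one too, and N1-C10 drops to a single bond. The carbonyl group on C10 remains, so the isocyanate group has turned into a formamide group, while the alkene, its two methyl groups and its hydroxyl group are drawn as they were.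

What does the saddle point of this step look like? The four reacting atoms N1, C10, Hb and Ha form a ring of four atoms there. Its geometry has lengths of 1.49 Å for C10-Hb and 1.40 Å for N1-Ha and 0.99 Å for Ha-Hb at the saddle point of step 1. How far has each bond changed in that picture? One convention comes before the answer: bond orders are Wiberg bond orders in the IAO basis and charges are IAO charges, at B3LYP-D3(BJ)/def2-SVP on the data set's geometries. The calculation finds a bond order of 0.38 for C10-Hb at the saddle point of step 1, a bond order of 0.33 for N1-Ha and a bond order of 0.36 for Ha-Hb. The bond between nitrogen and carbon has a bond order of 1.50 for N1-C10.

Now we come to the joint between the two entries, and a word on the labels is due.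

One atom, one label, from the first structure to the last: that is our bookkeeping. Among like atoms of a molecule the calculations do not say which one carries a label on.

The second step has one molecule on each side. In `C/[C:4](O)=[C:5](/C)[NH:1][CH:10]=[O:8]` the formyl carbon C10 hangs on N1, N1 hangs on C5, and C5 is double-bonded to C4. On the changes: in step 2 C5-C10 and C4-O8 form. The product is `CC1(O)OC2NC21C`, with labels `C[C:5]12[CH:10]([O:8][C:4]1(C)O)[NH:1]2`. Read the rings off the drawing. C5, C10 and N1 are now bonded in a triangle, a ring of three atoms. C4, C5, C10 and O8 close a ring of four atoms. The two rings share one edge, so the product is bicyclic. C4-C5 drops to a single bond, and C10-O8 drops to a single bond. C4 keeps its methyl and hydroxyl groups and now bears two oxygen atoms.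

At the saddle point of this step the reacting atoms C4, C5, C10 and O8 form a ring of four atoms. How do the two new bonds stand in that one picture? The optimised structure has lengths of 1.57 Å for C5-C10 and 2.27 Å for C4-O8 at the saddle point of step 2. The bond orders computed there are a bond order of 0.74 for C5-C10 and a bond order of 0.25 for C4-O8. For the two remaining sides of that ring we find a bond order of 1.04 for C4-C5 and a bond order of 1.27 for C10-O8.

That is the chemistry as the drawings and the saddle points show it. Seen as a whole, where are the heights and the hollows of this road?

A barrier counts from the side before its step, each molecule optimised on its own, and stands, like every energy here, at B3LYP-D3/TZVP in the gas phase; all are electronic energies, without zero-point or thermal corrections.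

A trained classifier tied each saddle point to its reaction in the RGD1 data set, which reports no path followed from any of them at a DFT level; the energies, at B3LYP-D3/TZVP, are the set's own; bond orders and charges are ours, at B3LYP-D3(BJ)/def2-SVP on its geometries.

We have joined these steps, which the data set holds as separate entries: one entry's product is the next entry's reactant, and its energies in the two entries agree within 0.05 kcal/mol. The numbers do not say that a molecule would take this road.

Step by step, in kcal/mol from the starting molecules, a minus sign for below: barrier 60.5, saddle point 60.5, product -20.7; barrier 75.6, saddle point 54.9, product 25.2.

Take the barriers to begin with: judged by electronic energy, step 2 is the slowest step of this chain: its barrier, 75.6 kcal/mol, is the largest, and it is also the largest rise to any later saddle point. A second point belongs beside it: the slowest step of this chain is not its highest point: step 2 has the largest barrier, and the highest point is the saddle point of step 1. The bookkeeping for the second saddle point is this: the product of step 1 lies 20.7 kcal/mol below the starting molecules; step 2's barrier is 75.6 kcal/mol; so its saddle point lies 54.9 kcal/mol above the starting molecules. As for the top of the profile, the highest point of this chain is the saddle point of step 1, 60.5 kcal/mol above the starting molecules. And for the bicyclic product, this chain ends 25.2 kcal/mol above the starting molecules.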